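Question: for the step in which `[NH:2]=[C:9](O)O` and `C=[C:1]=[CH:6][CH2:3]C` join to give `C=C(/C=C\C)C(N)(O)O`, how does the computed barrier depend on the level at which the energy is evaluated?

Answer: at the saddle point the reacting atoms C9, C1, C6, C3, H3 and N2 form a ring of six atoms, and every bond that changes lies in this ring. In labelled form the step is `O[C:9](O)=[NH:2].C=[C:1]=[CH:6][CH2:3]C>>C=[C:1](/[CH:6]=[CH:3]\C)[C:9](O)(O)[NH2:2]`. C1 is the central carbon of the allene unit, C6 is its neighbour, and C3 is the methylene carbon that carries H3. C9 is the carbon with two hydroxyl groups, doubly bonded to N2. Two bonds form, C9-C1 and N2-H3. One bond, C3-H3, breaks. Within the carbon chain, C1-C6 drops to a single bond and C6-C3 rises to a double bond. On the other partner, C9-N2 drops to a single bond, so that N2 ends as an amino group on C9.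

The saddle point and the minima on both sides were optimised at B3LYP-D3(BJ)/def2-SVP; each other level enters as a single point on those geometries. What does the change of level do to the barrier, and how high is the barrier at each level? On the convention for the energies, what follows is electronic energy at B3LYP-D3(BJ)/def2-SVP in the gas phase wherever nothing else is named, with each barrier counted from the separated molecules.

The shifts come before the barriers. For this saddle point, in electronic energy in the gas phase, the change from B3LYP-D3(BJ)/def2-SVP to M06-2X/def2-TZVP//B3LYP-D3(BJ)/def2-SVP raises the barrier, counted from the separated molecules, by 9.0 kcal/mol. For the remaining level, in electronic energy in the gas phase, the change from B3LYP-D3(BJ)/def2-SVP to ωB97M-V/def2-TZVP//B3LYP-D3(BJ)/def2-SVP raises the barrier, counted from the separated molecules, by 10.3 kcal/mol.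

Now the barriers themselves, in the same order of levels: with the saddle point and the minima on both sides kept as optimised at B3LYP-D3(BJ)/def2-SVP, the barrier in electronic energy above the separated molecules in the gas phase comes to 36.6 kcal/mol at B3LYP-D3(BJ)/def2-SVP, 45.6 kcal/mol at M06-2X/def2-TZVP and 46.9 kcal/mol at ωB97M-V/def2-TZVP.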